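Bonds to make and break in `Fc1cccc([C:7]([CH:6]=[CH2:2])=[N+:8]=[N-:3])c1>>Fc1cccc([C:7]2=[CH:6][CH2:2][N:3]=[N:8]2)c1`: C2-N3 is the one new bond, and the drawing marks none as broken. C2 is the methylene end of the vinyl group, N3 the outer nitrogen of the diazo group. Keep the labels straight: C2 and C6 are the vinyl carbons, C7 the diazo carbon, N8 the inner nitrogen. Both groups hang on C7, which also carries the benzene ring, so joining their ends closes a ring of five atoms: C7, C6, C2, N3, N8. The benzene ring and its fluorine, meta to C7, are drawn alike on both sides. The other drawn changes sit in the chain that closes: C6-C7 rises to a double bond, and C2-C6 and C7-N8 drop to single bonds. N8-N3 is drawn double on both sides, and N8 stays bonded to C7. No hydrogen moves: C2 has two on both sides, C6 has one. The formal charges on N8 and N3 are gone in the drawn ring.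

The step drawn here, read from left to right, is a 1,5-electrocyclisation of a vinyldiazo compound to a 3H-pyrazole.

The drawing leaves open the energies and the place of the saddle point, so these notes go along the path from here. Conventions for these notes: unless something else is named, an energy here is an electronic energy at B3LYP-D3(BJ)/def2-SVP in the gas phase, and a barrier is counted from the minimum at the reactant end of the path. Also, the bond orders are of Wiberg's kind, in the IAO basis. Along the path the bonds change in one stage.

The atoms to watch along the way are C2 and N3. At 25% of the stretch of the path in which the bonds change the electronic energy at B3LYP-D3(BJ)/def2-SVP in the gas phase is 20.9 kcal/mol above the minimum at the reactant end of the path, with C2-N3 at 2.36 Å (bond order 0.25).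

Where does the transition state lie? The transition state lies at 41% of the stretch of the path in which the bonds change. Judged by how far the bond changes have come, the transition state is early.

How high is that saddle point? The climb comes out as a barrier of 23.9 kcal/mol in electronic energy above the minimum at the reactant end of the path at B3LYP-D3(BJ)/def2-SVP in the gas phase. Right beside it stands a barrier of 24.8 kcal/mol in electronic energy above the minimum at the reactant end of the path at ωB97M-V/def2-TZVP//B3LYP-D3(BJ)/def2-SVP in the gas phase.

At what point on the path has C2-N3 gone through the middle of its change? C2-N3 reaches half of its change at 49% of the stretch of the path in which the bonds change.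

And where do C2 and N3 stand on the other side of the saddle point? At 97% of the stretch of the path in which the bonds change the electronic energy at B3LYP-D3(BJ)/def2-SVP in the gas phase is 3.8 kcal/mol below the minimum at the reactant end of the path, with C2-N3 at 1.59 Å (bond order 0.95). At 97% of that stretch the path is not yet at its end: the energy there lies 4.6 kcal/mol above the minimum at the product end of the path. The step as a whole comes out with a -8.4 kcal/mol reaction energy in electronic energy between the minima at the two ends of the path at B3LYP-D3(BJ)/def2-SVP in the gas phase.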